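Notes to self on the hydrogen shift in `C1=CCC=C1`, labelled `[CH:2]1=[CH:8][CH2:1][CH:7]=[CH:4]1`. Reading the drawing: a five-membered carbon ring. C1 is the one saturated carbon and carries H1. Its ring neighbours are C8 and C7, each the end of a double bond, and C2 and C4 sit at the back of the ring, joined to each other by a single bond. In the step H1-C1 breaks and H1-C7 forms. C1-C8 rises to a double bond and C8-C2 drops to a single bond. C2-C4 rises to a double bond and C4-C7 drops to a single bond. The product `[CH:2]1=[CH:4][CH2:7][CH:1]=[CH:8]1` is the same molecule with the labels moved round.

The forecaster reasoned that identical molecules on both sides should leave nothing but numerical noise between them, and it expected none of that. For the climb, the forecaster pictured a six-electron shift in which the ring already keeps C1 and C7 close enough for H1 to bridge them. The cost was expected to be one carbon-hydrogen bond partly given up against another partly made, plus some lost conjugation and some ring distortion. The forecaster argued that cyclic delocalisation of the six electrons would keep the climb moderate. It also reasoned that a value without zero-point correction should lie a bit above a free-energy estimate.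

Convention for what comes next: energies are given in electronic energy at ωB97M-V/def2-TZVP//B3LYP-D3(BJ)/def2-SVP in the gas phase, unless something else is named, and a barrier is counted from the reactant at its lowest located minimum. For this saddle point the calculation gives a 26.6 kcal/mol barrier in electronic energy above the reactant at its lowest located minimum at ωB97M-V/def2-TZVP//B3LYP-D3(BJ)/def2-SVP in the gas phase. The blind forecast of 27.0 kcal/mol for the barrier in electronic energy above the reactant at its lowest located minimum at ωB97M-V/def2-TZVP//B3LYP-D3(BJ)/def2-SVP in the gas phase came out 0.4 kcal/mol too high, which counts as a hit. On the balance between the two sides, the blind forecast of 0.0 kcal/mol for the reaction energy in electronic energy between the separate, relaxed molecules of the two sides at ωB97M-V/def2-TZVP//B3LYP-D3(BJ)/def2-SVP in the gas phase came out exactly right, which counts as a hit.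

Next question: from where is the count taken? Counting along the path, I get a 26.6 kcal/mol barrier in electronic energy above the minimum at the reactant end of the path at ωB97M-V/def2-TZVP//B3LYP-D3(BJ)/def2-SVP in the gas phase.

Now the same geometries with other methods: with the saddle point and the minima on both sides kept as optimised at B3LYP-D3(BJ)/def2-SVP, the barrier in electronic energy above the reactant at its lowest located minimum in the gas phase comes to 26.6 kcal/mol at B3LYP-D3(BJ)/def2-SVP, 25.4 kcal/mol at M06-2X/def2-TZVP, 24.1 kcal/mol at PBE0-D3(BJ)/def2-SVP, 25.6 kcal/mol at ωB97M-V/def2-SVP and 26.6 kcal/mol at ωB97M-V/def2-TZVP. As shifts, set against B3LYP-D3(BJ)/def2-SVP, PBE0-D3(BJ)/def2-SVP//B3LYP-D3(BJ)/def2-SVP lowers the barrier, counted from the reactant at its lowest located minimum, by 2.5 kcal/mol, both in electronic energy in the gas phase. Likewise, set against B3LYP-D3(BJ)/def2-SVP, M06-2X/def2-TZVP//B3LYP-D3(BJ)/def2-SVP lowers the barrier, counted from the reactant at its lowest located minimum, by 1.2 kcal/mol, both in electronic energy in the gas phase. For the third method, set against B3LYP-D3(BJ)/def2-SVP, ωB97M-V/def2-SVP//B3LYP-D3(BJ)/def2-SVP moves the barrier, counted from the reactant at its lowest located minimum, by 0.9 kcal/mol, which counts as about the same, both in electronic energy in the gas phase.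

Solvent models come at the end. Going from the gas phase to a conductor-like polarizable continuum model of toluene at B3LYP-D3(BJ)/def2-SVP, in electronic energy, moves the barrier, counted from the reactant at its lowest located minimum, by 0.5 kcal/mol, which counts as about the same. Going from the gas phase to the SMD (solvation model based on density) continuum model of toluene at B3LYP-D3(BJ)/def2-SVP, in electronic energy, moves the barrier, counted from the reactant at its lowest located minimum, by 0.8 kcal/mol, which counts as about the same. For the other solvent, going from the gas phase to a conductor-like polarizable continuum model of acetonitrile at B3LYP-D3(BJ)/def2-SVP, in electronic energy, moves the barrier, counted from the reactant at its lowest located minimum, by 1.0 kcal/mol, which counts as about the same. Going from the gas phase to the SMD (solvation model based on density) continuum model of acetonitrile at B3LYP-D3(BJ)/def2-SVP, in electronic energy, lowers the barrier, counted from the reactant at its lowest located minimum, by 1.5 kcal/mol.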